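Read `CC[C:6]#[N+:3][CH2-:2].C[C:9]#[C:7]Br>>CC[C:6]1=[N:3][CH2:2][C:7](Br)=[C:9]1C` from its reacting atoms: an ethyl group sits on C6, a methyl group on C9 and a bromine on C7, while C2 is a methylene end with two hydrogens. As drawn, from left to right, this step is a 1,3-dipolar cycloaddition of a nitrile ylide to an alkyne. The ylide is a chain of three atoms, C2, N3 and C6, with a formal negative charge on C2, a formal positive charge on N3, and a triple bond from N3 to C6. The alkyne is propyne with a bromine on its end carbon C7, and C9 is its other alkyne carbon. Two bonds form: C6-C9 closes one side and C2-C7 the other. C9-C7 drops to a double bond, and the carbon-nitrogen triple bond of the ylide becomes a double bond. The product is a neutral five-membered ring of C6, N3, C2, C7 and C9, and it bears no formal charges. The barriers told here are electronic energies, all at B3LYP-D3(BJ)/def2-SVP; the structures are the gas-phase ones throughout, and a solvent model is laid on them in single-point calculations; the zero of every barrier is the separated molecules. From the gas phase to a conductor-like polarizable continuum model of acetonitrile this step's barrier goes from 6.2 kcal/mol to 7.3 kcal/mol; the shift with the change of medium is +1.1 kcal/mol. In the class as counted, 305 steps, the median of the shifts is +1.8 kcal/mol, and +1.1 kcal/mol to +2.6 kcal/mol is the span of eight in ten; this step is one of the counted; it lies at the lower edge of that span. With a further step of the class in view, the estimate of the barrier in the conductor-like model of acetonitrile is the value in the gas phase plus 1.8 kcal/mol, the margin being 0.8 kcal/mol, the farthest that the span runs from its median; the margin is on the shift alone, not on how true the continuum model is. Taking this step as the case, 6.2 kcal/mol plus 1.8 kcal/mol is 8.0 kcal/mol, beside 7.3 kcal/mol computed in the conductor-like model of acetonitrile, and that leaves 0.7 kcal/mol, inside the margin; had nothing been added, 1.1 kcal/mol would lie between the two.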